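The problem as set: `C[NH:9][NH:5][CH:1](C)C>>C/[N:9]=[NH+:5]/[C-:1](C)C.[H][H]` shows the reactant `CNNC(C)C` giving `C/N=[NH+]/[C-](C)C` and `[H][H]`. How high is the barrier, and what is the reaction energy? The convention comes next.

The RGD1 data set reports no path followed from this saddle point at a DFT level; it assigned the saddle point to this reaction with a trained classifier. The saddle point and the energies are the set's: electronic energies at B3LYP-D3/TZVP in the gas phase, each side as the set optimised it, each molecule on its own. Ours, at B3LYP-D3(BJ)/def2-SVP on the set's geometries, are the bond orders (Wiberg, IAO basis) and the IAO charges.

I begin with the drawings. H1 sits on C1, which also carries two methyl groups. H9 sits on N9, which carries one methyl group. N5 stands between C1 and N9. C1-H1 breaks. N9-H9 breaks. H1-H9 forms. The product is drawn with a negative formal charge on C1 and a positive one on N5. At the transition state the reacting atoms H1, C1, N5, N9 and H9 form a ring of five atoms. That much I commit to.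

Next, how costly should this be? The forecaster reasoned that two strong bonds to hydrogen are given up and that only the new bond between the hydrogens could compensate. It thought the organic product would be left as a charge-separated dipole, so the barrier should be high. The forecaster judged the carbon-hydrogen bond the weaker and more polarizable of the two breaking bonds, so it expected that bond to be stretched clearly, though it was mistaken about the strengths: in this hydrazine the nitrogen-hydrogen bond is the weaker. The new bond between the hydrogens was expected to lie close to its final length.

Now the geometry. The saddle point shows 0.95 Å for H1-H9 and 1.73 Å for C1-H1 and 1.47 Å for N9-H9 at the transition state. For the new bond, the forecast of 1.00 Å for H1-H9 was 0.05 Å too long, which counts as a hit. The forecast of 1.55 Å for C1-H1 was 0.18 Å too short.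

How far have the bonds changed? In bond orders, the three forming and breaking bonds have made 59% of their change in bond order on average.

Now the energies. The climb comes out as a barrier of 59.5 kcal/mol above the reactant. On that height, the blind forecast of 58.0 kcal/mol for the barrier was 1.5 kcal/mol too low, which counts as a hit. The calculation gives a reaction energy of 40.6 kcal/mol. The way back has an 18.9 kcal/mol reverse barrier above the separate products.

The answer: a barrier of 59.5 kcal/mol above the reactant at B3LYP-D3/TZVP; a reaction energy of 40.6 kcal/mol at B3LYP-D3/TZVP.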